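Which groups sit on the reacting atoms, and where do you find them? You read them off the step as drawn: `COC(=O)[c:7]1[n:2][n:9][n:8](-c2ccccc2Cl)[n:3]1>>COC(=O)[C:7]#[N+:3][N-:8]c1ccccc1Cl.[N:2]#[N:9]`. As drawn, from left to right, this step is a loss of dinitrogen from a 2-substituted tetrazole to a nitrile imine.

You start on the left with one molecule, `COC(=O)[c:7]1[n:2][n:9][n:8](-c2ccccc2Cl)[n:3]1`. Its ring has five members, four nitrogens and one carbon. What does that carbon carry? The ring carbon is C7, and it bears a methyl ester group, joined through the carbonyl carbon. And the aryl group? N8 bears an ortho-chlorophenyl group, with the chlorine on the benzene carbon next to the point of attachment.

Now you turn to the right, where you find two molecules. One is the nitrile imine, `COC(=O)[C:7]#[N+:3][N-:8]c1ccccc1Cl`. The other is dinitrogen, `[N:2]#[N:9]`, built from N2 and N9. Which bonds are gone? Two bonds break, C7-N2 and N8-N9, and each of them ties one atom of the dinitrogen unit to the rest of the ring. Which bonds are new? The drawing has no bond that forms: no pair of atoms that stands apart on the left is bonded on the right. What changes in the bonds that stay? N9-N2, a ring bond on the left, is drawn as a triple bond in dinitrogen. C7-N3, also a ring bond on the left, is drawn as a triple bond in the nitrile imine. And the formal charges? The reactant as drawn carries none. On the product side, N3 is formally positive and N8 formally negative.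

The geometries, the harmonic frequencies and the energies all come from one level, B3LYP-D3(BJ)/def2-SVP in the gas phase; for both reaction energies the reactant side's energy is taken off the product side's: a difference between the separate, relaxed molecules of the two sides; in this class one molecule becomes two; each species counts as an ideal gas at 1 atm, 298.15 K. In electronic energy the reaction energy is 13.8 kcal/mol, in free energy -2.0 kcal/mol: this step's correction comes to -15.8 kcal/mol. By itself the entropy term is -13.0 kcal/mol: each of the two products has translation and rotation of its own, where the one reactant had a single share; the remaining -2.8 kcal/mol of the correction comes from zero-point energy and thermal enthalpy. Over 8,144 computed steps of every class in which one molecule becomes two (up to 24 non-hydrogen atoms), the corrections have their median at -15.1 kcal/mol; -17.1 kcal/mol to -13.3 kcal/mol holds four in five; without a class to go by, the estimate is the electronic reaction energy less 15.1 kcal/mol, give or take 2.0 kcal/mol. That margin comes from the steps counted, most of which lose a small molecule, and does not hold for every class: many steps that split a molecule take off about 18 kcal/mol. Set apart as this class, 274 counted steps show a median correction of -16.5 kcal/mol, with -17.2 kcal/mol to -15.7 kcal/mol for four in five; the step told here stands inside that range. The finer rule puts the reaction energy in free energy of a further step of the class at its electronic reaction energy less 16.5 kcal/mol, margin 0.8 kcal/mol, that range's farthest reach from its median; neither margin says how accurate a reaction energy is at this level: each measures the spread of the correction. This step by the coarser rule: -1.3 kcal/mol, against -2.0 kcal/mol from the calculation, a gap of 0.7 kcal/mol, inside that rule's margin of 2.0 kcal/mol. By the class's rule the estimate is 13.8 kcal/mol less 16.5 kcal/mol, or -2.7 kcal/mol: a gap of 0.7 kcal/mol to the computed -2.0 kcal/mol, inside that rule's margin of 0.8 kcal/mol; the two estimates are equally close.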